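Which groups sit on the reacting atoms, and what can be said before any number is known? The drawing settles that much: `C[C:4](=[CH2:8])[C:5](F)=[CH2:9].Clc1ccc(C[CH:2]=[O:6])cc1>>C[C:4]1=[C:5](F)[CH2:9][O:6][C@@H:2](Cc2ccc(Cl)cc2)[CH2:8]1`. C4 bears a methyl group, C5 a fluorine, and C8 and C9 are methylene ends. C2 is an aldehyde carbon with one hydrogen and a methylene link to a benzene ring that carries chlorine, and O6 is its oxygen. Two bonds form, C8-C2 and C9-O6, and a six-membered ring closes in the product. C4-C5 rises to a double bond, while C8-C4, C5-C9 and C2-O6 each drop to a single bond.

As drawn, from left to right, this step is a hetero-Diels-Alder reaction of a diene with a heterodienophile.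

How high should the climb be, judging from structures alone? The forecaster judged neither partner to be strongly activated. It reasoned that the carbonyl had no conjugation and that the methyl group and the fluorine offered weak help. The forecaster reasoned that the carbon-oxygen pi bond was strong and that oxygen was a poor terminus, so the barrier should stand above that of an all-carbon case. And what of the energy released? The forecaster reasoned that two pi bonds would give way to two sigma bonds. It expected the gain to fall short of an all-carbon case because the carbonyl pi bond should be costly to give up.

A sceptic asks next what any figure is a figure of. One convention comes before all else: energies are given in electronic energy at ωB97M-V/def2-TZVP//B3LYP-D3(BJ)/def2-SVP in the gas phase and a barrier is counted from the separated molecules, unless something else is named. So how high is the saddle point? The calculation gives a barrier that comes to 27.0 kcal/mol above the separated molecules, in electronic energy at ωB97M-V/def2-TZVP//B3LYP-D3(BJ)/def2-SVP in the gas phase. The blind forecast of 28.0 kcal/mol for the barrier in electronic energy above the separated molecules at ωB97M-V/def2-TZVP//B3LYP-D3(BJ)/def2-SVP in the gas phase lies 1.0 kcal/mol over the calculated value and counts as a hit.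

But must the count start at the separated molecules? The two partners also form a complex, and that offers a second zero. Starting there, the count arrives at a barrier that comes to 29.1 kcal/mol above the complex of the two partners, in electronic energy at ωB97M-V/def2-TZVP//B3LYP-D3(BJ)/def2-SVP in the gas phase. Do the two zeros lie apart at the level of the geometries as well? Counted from the complex of the two partners the barrier in electronic energy at B3LYP-D3(BJ)/def2-SVP in the gas phase is 3.7 kcal/mol higher than counted from the separated molecules. The depth of the complex is no sharp number here: in a double-zeta basis close partners borrow each other's basis functions, and that lowers both the complex and the transition state by a few kcal/mol against the separated molecules.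

What happens to the barrier when the method changes? On unchanged structures, level after level on the same structures (the saddle point and the minima on both sides, from B3LYP-D3(BJ)/def2-SVP), the barrier in electronic energy above the separated molecules in the gas phase reads 20.7 kcal/mol at B3LYP-D3(BJ)/def2-SVP, 20.0 kcal/mol at B3LYP-D3(BJ)/6-31G(d), 26.2 kcal/mol at M06-2X/6-311+G(d,p), 23.4 kcal/mol at M06-2X/6-31G(d) and 27.0 kcal/mol at ωB97M-V/def2-TZVP. How far does each alternative sit from the level of the geometries? With B3LYP-D3(BJ)/def2-SVP as the reference, B3LYP-D3(BJ)/6-31G(d)//B3LYP-D3(BJ)/def2-SVP moves the barrier, counted from the separated molecules, by no more than 0.7 kcal/mol, in electronic energy in the gas phase: the two values count as about the same. Next, with B3LYP-D3(BJ)/def2-SVP as the reference, M06-2X/6-31G(d)//B3LYP-D3(BJ)/def2-SVP gives a barrier, counted from the separated molecules, that is 2.7 kcal/mol higher, in electronic energy in the gas phase. And with B3LYP-D3(BJ)/def2-SVP as the reference, M06-2X/6-311+G(d,p)//B3LYP-D3(BJ)/def2-SVP gives a barrier, counted from the separated molecules, that is 5.5 kcal/mol higher, in electronic energy in the gas phase.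

What of a surrounding medium? The barrier, counted from the separated molecules, moves by 0.7 kcal/mol on the way from the gas phase into a conductor-like polarizable continuum model of acetonitrile, at B3LYP-D3(BJ)/def2-SVP, in electronic energy: the two values count as about the same. Turning to the second model, the barrier, counted from the separated molecules, moves by 0.3 kcal/mol on the way from the gas phase into the SMD (solvation model based on density) continuum model of acetonitrile, at B3LYP-D3(BJ)/def2-SVP, in electronic energy: the two values count as about the same. For the other solvent, the barrier, counted from the separated molecules, moves by 0.4 kcal/mol on the way from the gas phase into a conductor-like polarizable continuum model of toluene, at B3LYP-D3(BJ)/def2-SVP, in electronic energy: the two values count as about the same. And with its second model, the barrier, counted from the separated molecules, moves by 0.4 kcal/mol on the way from the gas phase into the SMD (solvation model based on density) continuum model of toluene, at B3LYP-D3(BJ)/def2-SVP, in electronic energy: the two values count as about the same.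

Where does the step lead? The step ends with a reaction energy that comes to -28.0 kcal/mol between the separate, relaxed molecules of the two sides, in electronic energy at ωB97M-V/def2-TZVP//B3LYP-D3(BJ)/def2-SVP in the gas phase. The blind forecast of -17.0 kcal/mol for the reaction energy in electronic energy between the separate, relaxed molecules of the two sides at ωB97M-V/def2-TZVP//B3LYP-D3(BJ)/def2-SVP in the gas phase lies 11.0 kcal/mol over the calculated value. The path has a reaction energy that comes to -23.3 kcal/mol between the minima at the two ends of the path, in electronic energy at ωB97M-V/def2-TZVP//B3LYP-D3(BJ)/def2-SVP in the gas phase. The geometries' own method has a reaction energy that comes to -22.4 kcal/mol between the minima at the two ends of the path, in electronic energy at B3LYP-D3(BJ)/def2-SVP in the gas phase. This step's numbers are for its endo transition state.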